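The question is which atoms become bonded when the two ketenes of this step combine, what each reacting atom bears in the product, and what barrier the calculation gives. In the parent ketene, `C=[C:7]=[O:5]`, the central carbon C7 carries a doubly bonded oxygen, O5, on one side and an unsubstituted methylene end on the other. In `C[C:6](F)=[C:9]=O` the central carbon is C9, which carries a doubly bonded oxygen without a label; its other double bond runs to C6, and C6 carries a methyl group and a fluorine atom. C6 bears no hydrogen, and neither C7 nor C9 bears a substituent beyond its two doubly bonded partners. The whole step is drawn as `C=[C:7]=[O:5].C[C:6](F)=[C:9]=O>>C=[C:7]1[O:5][C:9](=O)[C@@:6]1(C)F`. As drawn, from left to right, this step is a [2+2] cycloaddition of two ketenes to a 4-alkylidene beta-lactone (the diketene type).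

Two bonds form, each joining one ketene to the other: C6-C7 and C9-O5. C6, the substituted end of the second ketene, bonds to the central carbon of the parent ketene, and O5 of the parent ketene bonds to the central carbon of the second. C6-C9 drops to a single bond. C7-O5 drops to a single bond. The product holds a new four-membered ring. Around it run C7, O5, C9 and C6. C6 now bears the methyl group and the fluorine atom as a stereocentre, C7 bears the methylene end as an exocyclic double bond, C9 bears its carbonyl oxygen, and O5 is the ring oxygen.

The geometries come from B3LYP-D3(BJ)/def2-SVP; the barriers, electronic energies in the gas phase, count from the separated molecules. -4.8 kcal/mol: by so much this step's barrier moves from B3LYP/def2-SVP, 17.9 kcal/mol, to B3LYP-D3(BJ)/def2-SVP, 13.1 kcal/mol. Of its class 266 steps are computed alike: for them that move has a median of -6.1 kcal/mol, and eight of ten lie between -7.6 kcal/mol and -4.8 kcal/mol: this step lies at the upper edge of that span. Add the class's median to a barrier at B3LYP/def2-SVP: in eight of ten or more of these steps the sum lay within 1.5 kcal/mol of the barrier at B3LYP-D3(BJ)/def2-SVP; on a next step of the class allow for as much. Held against this step: the sum, 11.8 kcal/mol, lies 1.3 kcal/mol from the barrier at B3LYP-D3(BJ)/def2-SVP, 13.1 kcal/mol: inside the allowance.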